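The step `C=N[CH:5]([OH:6])[CH:3]=[O:8]>>C=N[C:5](=[O:6])[CH2:3][OH:8]` starts from a molecule in which C5 bears a hydroxyl group, the hydrogen atom H5 and the nitrogen of an imine with a methylene end, and stands next to C3, the carbon of an aldehyde group. Sorted by what happens to the bonds, this step stands with steps that start from one molecule, from two public data sets, recomputed alike, in which likewise a carbon-hydrogen bond forms, a hydrogen-oxygen bond forms, a carbon-hydrogen bond breaks, a hydrogen-oxygen bond breaks, a carbon-oxygen single bond becomes a double bond and a carbon-oxygen double bond becomes a single bond. Of a structure only the changing bonds, and which of them have an atom in common, decide on membership; 10 non-hydrogen atoms is the largest member's size. The reactant is an open chain: O8 is the aldehyde oxygen, double-bonded to C3, which carries one hydrogen of its own, and O6 is the hydroxyl oxygen, which carries H6. A single bond joins C3 and C5. H5 changes carbon: C5-H5 breaks and C3-H5 forms. H6 changes oxygen in the same step: O6-H6 breaks and O8-H6 forms. C5-O6 rises to a double bond, and C3-O8 drops to a single bond. At the saddle point the reacting atoms C3, H5, C5, O6, H6 and O8 form a ring of six atoms. The product `C=N[C:5](=[O:6])[CH2:3][OH:8]` is new at both carbons: C5 is now a carbonyl carbon, with O6 as its oxygen and the imine nitrogen as its neighbour, and C3 now bears a hydroxyl group, O8 with the former H6, and H5 as its second hydrogen. The geometries come from B3LYP-D3(BJ)/def2-SVP; the barriers, electronic energies in the gas phase, count from the minimum at the reactant end of the path. This step's barrier reads 34.2 kcal/mol at B3LYP/def2-SVP and 34.1 kcal/mol at B3LYP-D3(BJ)/def2-SVP, a move by -0.1 kcal/mol. Among the 80 steps of its class computed alike the median move is -0.5 kcal/mol; between -1.2 kcal/mol and +0.1 kcal/mol lie eight of ten: this step lies inside that span. In the median the class hardly moves, by -0.5 kcal/mol: what matters is the allowance; the barrier at B3LYP-D3(BJ)/def2-SVP of a next step computed alike is estimated by its barrier at B3LYP/def2-SVP with the class's median added, give or take 0.7 kcal/mol: the sum lay that near in eight of ten or more of the steps counted. With nothing added this step's barrier at B3LYP/def2-SVP lies 0.1 kcal/mol from the one at B3LYP-D3(BJ)/def2-SVP; the class's median brings it to 33.7 kcal/mol, which is 0.4 kcal/mol off: within the allowance; here the barrier at B3LYP/def2-SVP taken as it is lies nearer than the sum. This step is one of the 80 steps counted.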